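The task is to follow one reaction along its path, from the reactant end to the product end, and to state where its transition state lies and how high it stands. The reaction as drawn is `O=[N+]([O-])c1cccc([N:6]=[N+:9]=[N-:1])c1.COC(=O)[C:4]#[N:3]>>COC(=O)[c:4]1[n:6](-c2cccc([N+](=O)[O-])c2)[n:9][n:1][n:3]1`. The step drawn here, read from left to right, is a 1,3-dipolar cycloaddition of an organic azide to a nitrile.

At the reactant end the two molecules are separate. In `[N-:1]=[N+:9]=[N:6]c1cccc([N+](=O)[O-])c1` the azide chain runs N6, N9, N1: N6 carries the aromatic ring, N9 is the central atom and N1 is the terminal one. The aromatic ring also carries a nitro group, in the meta position to the azide chain. In `COC(=O)[C:4]#[N:3]` C4 is joined to the ester group on one side and by a triple bond to N3 on the other.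

The drawing of `COC(=O)[c:4]1[n:3][n:1][n:9][n:6]1-c1cccc([N+](=O)[O-])c1` shows what must change. Its ring has five members, four nitrogens and one carbon. Two bonds form, N6-C4 and N1-N3. The ester group stays on C4 and the aromatic ring stays on N6. C4 and N3 stay joined, and so do N9 and N1, now as links of the ring. In that ring N9 lies between N6 and N1, and N3 lies between N1 and C4.

Two conventions apply from here on. Bond orders are Wiberg bond orders in the IAO basis and charges are IAO charges. Unless something else is named, an energy here is an electronic energy at B3LYP-D3(BJ)/def2-SVP in the gas phase, and a barrier is counted from the complex of the two partners.

The atoms to watch are N6 with C4 and N1 with N3. The calculation finds that at 4% of the stretch of the path in which the bonds change the electronic energy at B3LYP-D3(BJ)/def2-SVP in the gas phase is 14.7 kcal/mol above the complex of the two partners, with N6-C4 at 2.34 Å (bond order 0.08), N1-N3 at 2.44 Å (0.07).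

Where does the transition state lie? The transition state lies at 43% of the stretch of the path in which the bonds change. How high does it stand? At that saddle point the calculation has a barrier of 26.4 kcal/mol in electronic energy above the complex of the two partners at B3LYP-D3(BJ)/def2-SVP in the gas phase. Beside it stands a barrier of 29.2 kcal/mol in electronic energy above the complex of the two partners at ωB97M-V/def2-TZVP//B3LYP-D3(BJ)/def2-SVP in the gas phase. How far have the bond changes come at the transition state? Judged by how far the bond changes have come at the transition state, 31% on average (under 40% early, over 60% late), the transition state is early; the per cent of the stretch says where it lies on the way, which is another measure. The path has a single stage.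

Now N6-C4 and N1-N3 are the bonds to read once more. Along the computed path, at 100% of the stretch of the path in which the bonds change the electronic energy at B3LYP-D3(BJ)/def2-SVP in the gas phase is 15.3 kcal/mol below the complex of the two partners, with N6-C4 at 1.39 Å (bond order 1.19), N1-N3 at 1.40 Å (1.23). In the calculation, the point at 100% of that stretch is not the path's end: its energy stands 5.9 kcal/mol above the minimum at the product end of the path. The step as drawn comes out with a reaction energy of -21.2 kcal/mol in electronic energy between the minima at the two ends of the path at B3LYP-D3(BJ)/def2-SVP in the gas phase.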